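`CCC[C:3](CCC)=[O+:7][O-:2].[OH2:6]`

Two propyl chains sit on C3 of the carbonyl oxide `CCC[C:3](CCC)=[O+:7][O-:2]`, and C3 carries a double bond to O7, which is joined in turn to the terminal oxygen O2. Its partner is the water molecule `[OH2:6]`, in which O6 bears H6 and one further hydrogen. The product is the single molecule `CCC[C:3](CCC)([O:7][OH:2])[OH:6]`. As drawn, from left to right, this step is an addition of the O-H bond of a single water or alcohol molecule across a carbonyl oxide, computed in the gas phase. On the left-hand side, O7 carries a formal positive charge and O2 a formal negative charge, and C3 has three neighbours. The right-hand side has no formal charges, and C3 has four neighbours there: the two chain carbons, O7 and O6. C3-O6 is a new bond, and it makes O6 a hydroxyl group on C3, with one hydrogen. O6-H6 breaks, and H6 passes from O6 to O2. O2-H6 is the second new bond, and it ends the chain that runs from C3 through O7 and O2 as a hydroperoxy group. C3-O7 drops to a single bond. The carbon of the carbonyl oxide thus bears two oxygen atoms in the product, one from each reactant. Reaction energies are differences between the separate, relaxed molecules of the two sides; all energies are electronic energies in the gas phase; one set of geometries, optimised at B3LYP-D3(BJ)/def2-SVP, serves both levels. For this step the calculation gives a reaction energy of -43.7 kcal/mol at B3LYP-D3(BJ)/def2-SVP and of -33.8 kcal/mol at B3LYP-D3(BJ)/def2-TZVP: the reaction energy shifts by +9.9 kcal/mol. Over 95 counted steps of this class, the shift has its median at +8.8 kcal/mol; +6.6 kcal/mol to +10.3 kcal/mol holds eight of ten; this step, one of those counted, lies inside that span. For a further step in this class, its reaction energy at B3LYP-D3(BJ)/def2-SVP plus 8.8 kcal/mol stands for the one at B3LYP-D3(BJ)/def2-TZVP, with a margin of 2.2 kcal/mol (how far the span above reaches from its median); that margin is on the change of level alone. Worked on this step, -43.7 kcal/mol plus 8.8 kcal/mol makes -34.9 kcal/mol; at B3LYP-D3(BJ)/def2-TZVP the calculation gives -33.8 kcal/mol; 1.1 kcal/mol apart, inside the margin.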